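`[H]/N=[C:4](/C/[C:3](O)=[N:6]/C)[O:1]N`

Reading the structures as drawn, C4 in the reactant carries an imine nitrogen with its hydrogen, an aminooxy group attached through O1, and a methylene group. That methylene group leads to C3, which carries a hydroxyl group and a double bond to N6, and N6 bears a methyl group. The step in full is `[H]/N=[C:4](/C/[C:3](O)=[N:6]/C)[O:1]N>>[H]/N=[C:4]1/C[C:3](O)([O:1]N)[N:6]1C`. On the right-hand side C3 holds the hydroxyl group and the aminooxy group together, and C4 keeps its imine nitrogen outside the ring. The four-membered ring that has closed holds C4, the methylene carbon, C3 and N6. Two bonds form and one breaks: C4-N6 and C3-O1 form, C4-O1 breaks, and C3-N6 drops to a single bond. The aminooxy group therefore moves from C4 to C3 within one step.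

What should happen along the way can be argued from these groups alone. The forecaster judged N6 a reasonably good nucleophile and C4 an electrophilic carbon. N6 would then swing in to C4 at the start of the motion. The forecaster reasoned that this attack could develop some distance before the aminooxy group had to respond. O1 would detach from C4 only once the C4-N6 bond was substantially formed. The forecaster argued that C3 would by then be an electron-poor centre of iminium type, and that it would capture O1 across the small ring. That sequence should make C4-N6 the earlier bond to change and C3-O1 the later one. The forecaster pictured a path in two recognisable stages, cyclisation followed by migration of the oxygen. The forecaster expected a late transition state resembling the ring-closed structure with the oxygen in transit. The forecaster reasoned that closing the small ring, losing the imidate conjugation and shifting the oxygen in so awkward a geometry would all push the barrier up.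

The calculation can now be followed along the path. For the energies, what follows is electronic energy at B3LYP-D3(BJ)/def2-SVP in the gas phase wherever nothing else is named, with each barrier counted from the minimum at the reactant end of the path. For the bonds, by bond order is meant the Wiberg bond order in the IAO basis, by charge the IAO charge.

Where along the path does the saddle point lie? The transition state comes at 41% of the stretch of the path in which the bonds change. The bonds to watch in the molecule at that point are C4-N6, C3-O1 and C4-O1. 41% into the stretch of the path in which the bonds change, the electronic energy at B3LYP-D3(BJ)/def2-SVP in the gas phase stands at 72.4 kcal/mol above the minimum at the reactant end of the path; C4-N6 is 1.53 Å long (bond order 0.83), C3-O1 is 2.42 Å long (0.11), C4-O1 is 2.00 Å long (0.32).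

How high is this saddle point? The climb to it comes out as a 72.4 kcal/mol barrier in electronic energy above the minimum at the reactant end of the path at B3LYP-D3(BJ)/def2-SVP in the gas phase. Beside it stands a 73.4 kcal/mol barrier in electronic energy above the minimum at the reactant end of the path at ωB97M-V/def2-TZVP//B3LYP-D3(BJ)/def2-SVP in the gas phase. On the height: the blind forecast of 47.0 kcal/mol for the barrier in electronic energy above the minimum at the reactant end of the path at B3LYP-D3(BJ)/def2-SVP in the gas phase was 25.4 kcal/mol too low.

How far has each bond come at the saddle point? At the transition state, C4-N6 is further along than C3-O1, and at the transition state, C4-O1 is further along than C3-O1. The blind forecast that the transition state would be late does not hold: judged by how far the bond changes have come, the transition state is central.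

Do the bonds change together or one after the other? The two new bonds come up for comparison here. C4-N6 is half changed at 22% of the stretch of the path in which the bonds change; C3-O1 is half changed at 68% of that stretch. Regarding their sequence, the blind forecast that C4-N6 would change before C3-O1 along the path holds: along the path C3-O1 lags behind C4-N6. The bond that O1 gives up is the third to place. C4-O1 is half changed at 30% of the stretch of the path in which the bonds change, and along the path C4-O1 changes before C3-O1. As to the shape of the whole path, the blind forecast that the path would run in two stages does not hold: along the path the bonds change in one stage.

Attention then turns to O1 and its contact with C3, on the far side of the saddle point. 99% into the stretch of the path in which the bonds change, the electronic energy at B3LYP-D3(BJ)/def2-SVP in the gas phase stands at 27.5 kcal/mol above the minimum at the reactant end of the path; C4-N6 is 1.41 Å long (bond order 1.07), C3-O1 is 1.56 Å long (0.80), C4-O1 is 2.61 Å long (0.01). At 99% of that stretch the path is not yet at its end: the energy there lies 21.3 kcal/mol above the minimum at the product end of the path. The step as a whole has a 6.2 kcal/mol reaction energy in electronic energy between the minima at the two ends of the path at B3LYP-D3(BJ)/def2-SVP in the gas phase.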